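Look at the reactant with me, `CC(C)(C)/[O+]=[CH:6]/[NH:2][O-:7]`, and read off what sits where. C6 is a carbon bearing one hydrogen. On one side it is drawn with a double bond to a positively charged oxygen, and that oxygen carries the tert-butyl group. On the other side C6 is bonded to N2, a nitrogen with one hydrogen, and N2 in turn holds O7, an oxygen drawn with a negative charge. So plus and minus stand in one molecule, with C6 and N2 between them.

What does the product ask for? In `CC(C)(C)O[CH:6]1[O:7][NH:2]1` the formal charges are gone and the tert-butoxy oxygen is singly bonded to C6. The bond C6-O7 forms. C6, N2 and O7 are then joined in a ring, which you can count in the drawing as three-membered. At the saddle point the reacting atoms likewise form a ring of three atoms.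

The saddle point and the minima on both sides of it were optimised at B3LYP-D3(BJ)/def2-SVP, and the other levels are single points on those structures. Which questions are open? How high is the barrier for closing C6-O7? What does each of the other levels say for this same saddle point? And where does the product lie against the reactant?

You need a convention before any energy: the level is B3LYP-D3(BJ)/def2-SVP in the gas phase and the energies are given in electronic energy, unless something else is named; a barrier is counted from the minimum at the reactant end of the path.

Now the barriers, taken one level after another: keeping the structures of the saddle point and of the minima on both sides as B3LYP-D3(BJ)/def2-SVP gave them, the barrier in electronic energy above the minimum at the reactant end of the path in the gas phase is 49.0 kcal/mol at B3LYP-D3(BJ)/def2-SVP, 48.7 kcal/mol at B3LYP/def2-SVP and 46.9 kcal/mol at M06-2X/def2-TZVP.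

Next the reaction energies. At the geometry's own level the step has a reaction energy in electronic energy between the minima at the two ends of the path at B3LYP-D3(BJ)/def2-SVP in the gas phase that comes to 6.3 kcal/mol. Leaving out the dispersion term, you find a reaction energy in electronic energy between the minima at the two ends of the path at B3LYP/def2-SVP//B3LYP-D3(BJ)/def2-SVP in the gas phase that comes to 5.5 kcal/mol. The third level yields a reaction energy in electronic energy between the minima at the two ends of the path at M06-2X/def2-TZVP//B3LYP-D3(BJ)/def2-SVP in the gas phase that comes to -1.1 kcal/mol.

What does the dispersion term do to the barrier? Here, at B3LYP-D3(BJ)/def2-SVP, in electronic energy, the D3(BJ) dispersion term moves the barrier, counted from the minimum at the reactant end of the path, by 0.2 kcal/mol, which counts as about the same.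

And the shift for the remaining level? In the calculation, set against B3LYP-D3(BJ)/def2-SVP, M06-2X/def2-TZVP//B3LYP-D3(BJ)/def2-SVP lowers the barrier, counted from the minimum at the reactant end of the path, by 2.0 kcal/mol, both in electronic energy in the gas phase.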